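Take a look with me at this step, and keep it in front of you: `Fc1ccc([N:9]=[N+:1]=[N-:8])cc1.C/[CH:2]=[CH:6]/[N+](=O)[O-]>>C[C@@H:2]1[N:9](c2ccc(F)cc2)[N:1]=[N:8][C@H:6]1[N+](=O)[O-]`.

The forecaster thought the nitro group on C6 would polarise the double bond, but it mistook C6 for the electrophilic end, which in this nitroalkene is the far carbon, C2. The step drawn here, read from left to right, is a 1,3-dipolar cycloaddition of an azide to an alkene. Partner A is `[N-:8]=[N+:1]=[N:9]c1ccc(F)cc1`, which bears N1, N8 and N9, and partner B is `C/[CH:2]=[CH:6]/[N+](=O)[O-]`, which bears C2 and C6.

What would the forecaster make of the azide? The forecaster reasoned that N9 would be its nucleophilic end and N8 its electrophilic end. It reasoned that charge would flow from the aryl azide into the alkene, and it expected the bond at C6 to be somewhat further on. The forecaster expected the methyl group on C2 to get in the way near N9 and the aryl ring, and it concluded that N9-C2 should be the longer forming bond and N8-C6 the shorter.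

How high would the barrier be? The forecaster judged that the nitro group should help, and it judged that the methyl group and the aryl azide should keep the barrier up. It guessed a figure for the climb from the complex of the two partners. And the transition state, what would you picture there? The forecaster expected both forming bonds to be long yet well developed, and it concluded that the transition state would be central.

Now read the drawn product with me. It holds a five-membered ring with the aryl group on one nitrogen. Two bonds form, N9-C2 and N8-C6. The methyl group stays on C2 and the nitro group stays on C6.

Turn to the calculation. The path has a single stage, and its saddle point carries a single imaginary frequency of 414i cm-1. N9-C2 makes up 48% of the stretching of the two forming bonds in the imaginary mode, and N8-C6 makes up 52% of the stretching of the two forming bonds in the imaginary mode.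

Start with the nitrogen that bears the aryl ring, and ask how it stands to the methyl-bearing carbon. The optimised structure has N9-C2 at 2.03 Å at the transition state. The forecast of 2.35 Å for N9-C2 was 0.32 Å too long.

What about the other end of the azide? At the same saddle point you find N8-C6 at 2.18 Å. The forecast of 2.15 Å for N8-C6 was 0.03 Å too short, which counts as a hit.

Set the two side by side, and N9-C2 at the transition state, 2.03 Å, is shorter than N8-C6, 2.18 Å. The guess that N9-C2 would be the longer forming bond does not hold. For scale, the finished ring carries N9-C2 at 1.47 Å at the product end of the path and N8-C6 at 1.48 Å.

A word on the yardstick for what comes next: the bond orders are of Wiberg's kind, in the IAO basis and the charges are IAO charges, at B3LYP-D3(BJ)/def2-SVP. How far have the two forming bonds come? The saddle point has N9-C2 with a bond order of 0.39 at the transition state and N8-C6 with a bond order of 0.33.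

In the drawing, C2-C6 drops to a single bond, and so does N9-N1. Here you read C2-C6 with a bond order of 1.43, and beside it stands N8-N1 with a bond order of 2.14.

Put those forming bonds on a scale from one end of the path to the other. N9-C2 has made 41% of its change in bond order, and N8-C6 has made 33% of its change in bond order. The guess that the bond at C6 would be further on does not hold. The two forming bonds have made 37% of their change in bond order on average, with a synchronicity of 0.89 at the transition state. The blind forecast that the transition state would be central does not hold: the saddle point is early.

That leaves the energy, and you need the convention for it: unless something else is named, an energy here is an electronic energy at ωB97M-V/def2-TZVP on geometries from B3LYP-D3(BJ)/def2-SVP in the gas phase and a barrier is counted from the complex of the two partners. What does it cost to bend each molecule into its shape at the saddle point? Bending the azide takes an electronic distortion energy of partner A of 22.8 kcal/mol at B3LYP-D3(BJ)/def2-SVP in the gas phase. The nitroalkene takes an electronic distortion energy of partner B of 9.9 kcal/mol at B3LYP-D3(BJ)/def2-SVP in the gas phase. Against these two stands an electronic interaction energy of -21.3 kcal/mol between the two distorted partners at the transition state at B3LYP-D3(BJ)/def2-SVP in the gas phase. The 22.8 kcal/mol of electronic energy to distort partner A, the 9.9 kcal/mol of electronic energy to distort partner B and the electronic interaction energy of -21.3 kcal/mol between them add up to the barrier of 11.4 kcal/mol in electronic energy above the separated molecules at B3LYP-D3(BJ)/def2-SVP in the gas phase.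

Where does the step end? The two minima are separated by a -21.8 kcal/mol reaction energy in electronic energy between the minima at the two ends of the path at ωB97M-V/def2-TZVP//B3LYP-D3(BJ)/def2-SVP in the gas phase.

And how high is the climb from the complex? The calculation arrives at a barrier of 21.9 kcal/mol in electronic energy above the complex of the two partners at ωB97M-V/def2-TZVP//B3LYP-D3(BJ)/def2-SVP in the gas phase. The blind forecast of 17.5 kcal/mol for the barrier in electronic energy above the complex of the two partners at ωB97M-V/def2-TZVP//B3LYP-D3(BJ)/def2-SVP in the gas phase was 4.4 kcal/mol too low.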